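Question: in the step `C=[C-:5]/[N+:9](=[CH:6]\C)[CH3:1]>>C=[C:5](/[N:9]=[CH:6]\C)[CH3:1]`, how high is the barrier, how long are the two changing bonds at the saddle point, and what kind of transition state is it?

The forecaster could see the two drawn structures, the bonds that change, and the level and medium asked for; it could see no number of the calculation. The drawings show this. In the reactant `C=[C-:5]/[N+:9]([CH3:1])=[CH:6]\C`, C5 carries a formal negative charge and N9 a formal positive charge, and the two atoms are bonded to each other. The methyl carbon C1 is bonded to N9. In the product `C=[C:5]([CH3:1])/[N:9]=[CH:6]\C` both formal charges are gone and the methyl group is bonded to C5. So C1-N9 breaks and C1-C5 forms, and C1, C5 and N9 make a ring of three atoms at the transition state.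

The forecaster reasoned that cancelling a pair of separated charges should make the step strongly downhill. It pictured the methyl group bridging C5 and N9 in a triangle, shared between the two atoms. The forecaster argued that a saturated methyl group has no pi system to stabilise such bridging, so the shift should cost a fair amount of energy. It thought that the anionic lobe on C5 would be poorly directed toward the migrating carbon, which should add to the cost. The forecaster judged that the cyclic shape would keep both partial bonds long and comparable, so that the transition state should be central. The forming bond was expected to be somewhat longer than the breaking one.

Bond orders (Wiberg, IAO basis) and IAO charges are ours, at B3LYP-D3(BJ)/def2-SVP on the geometries of the RGD1 data set. The saddle point and the energies are that set's own: electronic energies at B3LYP-D3/TZVP in the gas phase, each side as the set optimised it. The set assigned the saddle point to this reaction with a trained classifier, and it reports no path followed from it at a DFT level. In the set the step runs the other way round, from the side told here as the product; the barrier at the set's level is counted from the set's own energies of the saddle point and of the side told here as the reactant.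

The geometry of the triangle comes first. For the breaking bond, the optimised saddle point has C1-N9 at 1.98 Å at the transition state; the forecast of 1.88 Å for C1-N9 was 0.10 Å too short, which counts as a hit. The forming bond appears in the same structure as C1-C5 at 2.22 Å. On this second distance: the forecast of 2.08 Å for C1-C5 was 0.14 Å too short, which counts as a hit.

Next, how strongly is the methyl carbon bound to each neighbour? The analysis assigns a bond order of 0.44 for C1-N9 and a bond order of 0.37 for C1-C5. Expressed as shares, C1-N9 stands at 54% of its change in bond order, and C1-C5 stands at 36% of its change in bond order. On average the two forming and breaking bonds stand at 45% of their change in bond order. As to the kind of transition state, the blind forecast that the transition state would be central holds: this is a central transition state.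

The energies remain. Between the two sides the calculation finds a reaction energy that comes to -51.9 kcal/mol. The way back has a 96.6 kcal/mol reverse barrier above the product. In the forward direction the saddle point stands for a barrier above the reactant that comes to 44.7 kcal/mol. The blind forecast of 27.0 kcal/mol for the barrier was 17.7 kcal/mol too low.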